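Start with the groups on the reacting atoms, as you see them drawn: `C/[N:7]=[N+:1](\C)[N-:5]C(=O)C(F)(F)F.C[CH:2]=[CH2:6]>>C[N:7]1[N:1](C)[N:5](C(=O)C(F)(F)F)[CH2:6][C@H:2]1C`. As drawn, from left to right, this step is a 1,3-dipolar cycloaddition of an azimine to an alkene. Take the azimine, `C/[N:7]=[N+:1](\C)[N-:5]C(=O)C(F)(F)F`. What do you find along its chain of three nitrogens? N7 carries a methyl group and a double bond to N1. N1 carries a second methyl group and the formal positive charge. N5 carries the formal negative charge and a trifluoroacetyl group. Now the alkene, `[CH2:6]=[CH:2]C`, which is propene. C2 bears a methyl group and one hydrogen, and C6 is the methylene end. What stands on the other side? You have `C[C@@H:2]1[CH2:6][N:5](C(=O)C(F)(F)F)[N:1](C)[N:7]1C`. This is a saturated five-membered ring of three nitrogens and two carbons, a triazolidine, and it carries no formal charges. Which bonds are new? Two bonds form: N7-C2 joins the nitrogen and the carbon that each bear a methyl group, and N5-C6 joins the acylated nitrogen to the methylene end. And what is gone? The double bond N7-N1 drops to a single bond, and the double bond C2-C6 drops to a single bond. In the product, C2 is a stereocentre, drawn with one configuration. The comparison is of electronic energies in the gas phase; the two levels differ in how the energy is computed, not in the structures: the geometries are those of B3LYP-D3(BJ)/def2-SVP; by reaction energy is meant the difference between the separate, relaxed molecules of the two sides. The reaction energy of this step is -36.4 kcal/mol at B3LYP/def2-SVP, -44.8 kcal/mol at B3LYP-D3(BJ)/def2-SVP: the reaction energy shifts by -8.4 kcal/mol. In this class, with 232 steps counted, the shift has a median of -9.4 kcal/mol, eight of ten from -10.9 kcal/mol to -7.8 kcal/mol; this step is among those counted and lies inside that span. Given a further step of the class, take 9.4 kcal/mol off its reaction energy at B3LYP/def2-SVP to estimate the one at B3LYP-D3(BJ)/def2-SVP, give or take 1.6 kcal/mol, that span's farthest reach from its median; the margin is on the shift between the two levels alone, not on how accurate either level is. Worked on this step, -36.4 kcal/mol less 9.4 kcal/mol makes -45.8 kcal/mol, against -44.8 kcal/mol at B3LYP-D3(BJ)/def2-SVP; the difference, 1.0 kcal/mol, is inside the margin.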